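The forecaster's first thought on seeing the structures would go to the lactone bridge of the bicyclic reactant. The step is drawn as `C[C@@H]1[C@@H](S(C)(=O)=O)[C@H:1]2[CH:4]=[CH:8][C@@H:7]1[C:3](=O)[O:9]2>>O=[C:3]=[O:9].C[C@@H]1[C@@H](S(C)(=O)=O)[CH:1]=[CH:4][CH:8]=[CH:7]1`. The step drawn here, read from left to right, is a retro-Diels-Alder loss of carbon dioxide from the bicyclic adduct of a 2-pyrone and an alkene. In the reactant, a bridge made of the carbonyl carbon C3 and the ring oxygen O9 spans C7 and C1 of a ring of six carbons. That ring holds the double bond C4=C8, a methyl group on the ring carbon bonded to C7, and a methylsulfonyl group on the ring carbon bonded to C1. The drawing requires that C1-O9 and C7-C3 break, so two bonds are lost and the bridge leaves as carbon dioxide. In the drawn product, C4-C1 and C7-C8 each rise to a double bond, C8-C4 drops to a single bond, and O9-C3 rises to a double bond.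

The forecaster reasoned that losing so stable a fragment and gaining a conjugated diene would make the step strongly downhill. It concluded that the transition state should be early, reached while the breaking bonds would still be little stretched. It reasoned that lactones of this class should lose carbon dioxide readily, and it expected that ease to appear in the electronic barrier. With a transition state of that kind, the forecaster expected C1-O9 and C7-C3 each to stretch only in part from its reactant length, and it guessed a separate length for each.

The energies come next. Here the level is B3LYP-D3(BJ)/def2-SVP in the gas phase, energies are told in electronic energy and a barrier is measured from the minimum at the reactant end of the path, save where something else is named. The balance of the whole step comes to a reaction energy of -8.3 kcal/mol between the minima at the two ends of the path, in electronic energy at B3LYP-D3(BJ)/def2-SVP in the gas phase. The climb to the saddle point is a barrier of 31.1 kcal/mol above the minimum at the reactant end of the path, in electronic energy at B3LYP-D3(BJ)/def2-SVP in the gas phase. The blind forecast of 29.0 kcal/mol for the barrier in electronic energy above the minimum at the reactant end of the path at B3LYP-D3(BJ)/def2-SVP in the gas phase lies 2.1 kcal/mol under the calculated value.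

The geometry of the carbon-carbon bond in the bridge is the next question. The optimised structures have C7-C3 measuring 1.53 Å at the reactant end of the path and C7-C3 measuring 1.76 Å at the transition state. The forecast of 2.20 Å for C7-C3 is 0.44 Å longer than the calculated value. At the other end of the bridge, the carbon-oxygen bond appears with C1-O9 measuring 1.45 Å at the reactant end of the path and C1-O9 measuring 2.19 Å at the transition state. The forecast of 2.10 Å for C1-O9 is 0.09 Å shorter than the calculated value and counts as a hit.

Bonding at the saddle point gives a closer view of the same atoms. The charges are IAO charges and the bond orders are of Wiberg's kind, in the IAO basis. Around the ring of carbons, the computed structure has a C7-C8 bond order of 1.25 at the transition state, a C4-C1 bond order of 1.43 and a C8-C4 bond order of 1.45. The departing unit has an O9-C3 bond order of 1.49. On the departing oxygen, the calculation places -0.34 e on O9 at the reactant end of the path and -0.45 e on O9 at the transition state. The ring carbon that releases this oxygen carries 0.08 e on C1 at the reactant end of the path and 0.03 e on C1 at the transition state.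

How far has each breaking bond come? For this pair, the bond order of C7-C3 at the transition state, 0.62, is larger than that of C1-O9, 0.27. Along the path the bonds change in one stage. At the transition state, C7-C3 is less advanced than C1-O9. C7-C3 has made 35% of its change in bond order at the transition state. C1-O9 has made 71% of its change in bond order. The two breaking bonds have made 53% of their change in bond order on average. The blind forecast that the transition state would be early does not hold: this is a central transition state. B3LYP-D3(BJ)/def2-SVP puts this step's barrier too low: on the same geometries ωB97M-V/def2-TZVP gives 38.8 kcal/mol.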